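Bonds to make and break, read from the drawing `CC(C)O[C@@H:2]1[CH2:3][C:1](c2ccccc2)=[N:7]1>>CC(C)O/[CH:2]=[N:7]\[C:1](c1ccccc1)=[CH2:3]`: C3-C2 breaks, and no two atoms that are apart in the reactant end up joined. C3-C1 rises to a double bond. N7-C2 rises to a double bond. C1-N7 drops to a single bond. The reactant ring holds four atoms: C2, C3, C1 and N7. C2 carries the isopropoxy group through its oxygen, plus one hydrogen. C1 carries the phenyl ring. C3 is a ring methylene. In the product the chain runs C3, C1, N7, C2, with C3 as a terminal methylene, the phenyl ring still on C1 and the isopropoxy group still on C2.

The step drawn here, read from left to right, is a four-electron ring opening of a 1-azetine.

What is open? How long is C3-C2 at the transition state? Do the double bonds of the product already show there? Which end of the breaking bond takes up electrons, C3 or C2? How high is the barrier, and where does the step end?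

Length to begin with. The optimised structures have C3-C2 at 1.57 Å at the reactant end of the path and C3-C2 at 2.17 Å at the transition state. For the electrons, a note on terms: charges are IAO charges and bond orders are Wiberg bond orders in the IAO basis, at B3LYP-D3(BJ)/def2-SVP.

How far has the breaking bond gone? C3-C2 has made 51% of its change in bond order at the transition state, with a bond order of 0.48 for C3-C2. And the bonds around the rest of the ring? The same structure shows a bond order of 1.27 for C3-C1, a bond order of 1.23 for N7-C2 and a bond order of 1.49 for C1-N7.

Now the two ends of the breaking bond, each beside its own starting value. The calculation has a charge of -0.32 e on C3 at the reactant end of the path and a charge of -0.44 e on C3 at the transition state. At the opposite end stand a charge of 0.21 e on C2 at the reactant end of the path and a charge of 0.26 e on C2 at the transition state.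

Where between reactant and product does this structure lie? This is a central transition state. Does the path pause anywhere on the way? The path has a single stage.

Energies come last. Energies are given in electronic energy at M06-2X/def2-TZVP//B3LYP-D3(BJ)/def2-SVP in the gas phase, unless something else is named, and a barrier is counted from the minimum at the reactant end of the path. How high is the climb? The calculation gives a barrier in electronic energy above the minimum at the reactant end of the path at M06-2X/def2-TZVP//B3LYP-D3(BJ)/def2-SVP in the gas phase that comes to 38.4 kcal/mol. And the open chain, where does it land? The step ends with a reaction energy of -5.7 kcal/mol in electronic energy between the minima at the two ends of the path at M06-2X/def2-TZVP//B3LYP-D3(BJ)/def2-SVP in the gas phase.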